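Take the reaction as you see it drawn, and start with what sits on the reacting atoms: `Fc1ccccc1/[CH:5]=[CH:6]\[CH2:4][SiH3:3]>>Fc1ccccc1[C@@H:5]([CH:6]=[CH2:4])[SiH3:3]`. On the left, C5 carries one hydrogen and a benzene ring, and that ring has a fluorine on the carbon next to the point of attachment. C5 is double-bonded to C6, which carries one hydrogen and is joined to C4. C4 is a methylene carbon, and it holds the silyl group, with Si3 bearing three hydrogens. As drawn, from left to right, this step is a 1,3-silyl shift of an allylsilane.

Which atoms do you need to watch? Four of them: Si3, C4, C6 and C5. The fluorinated ring stays attached to C5 on both sides of the arrow, and its own bonds are the same in both structures. Now, what happens at silicon? The Si3-C4 bond breaks, and a new Si3-C5 bond forms. The silyl group has therefore changed carbons, from one end of the three-carbon unit to the other. And what becomes of the double bond? C6-C5 drops to a single bond, and C4-C6 rises to a double bond. Count the neighbours of each end carbon and you can check this: C4 has four on the left and three on the right, while C5 has three on the left and four on the right.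

What is new in the product? C6 and C4 now form a terminal vinyl group, and C5 bears a hydrogen, the fluorinated ring, the silyl group and that vinyl group. Those are four different substituents, and C5 is drawn as a stereocentre with one defined configuration.

On geometries from B3LYP-D3(BJ)/def2-SVP throughout: electronic energies in the gas phase, with barriers from the reactant at its lowest located minimum. The barrier of this step: 48.3 kcal/mol at B3LYP-D3(BJ)/def2-SVP; 48.3 kcal/mol at ωB97M-V/def2-TZVP; the move, 0.0 kcal/mol. Its class, 138 steps computed alike, has a median of -1.5 kcal/mol for that change, with eight of ten from -2.7 kcal/mol to 0.0 kcal/mol: this step lies at the upper edge of that span. In eight of ten or more of these steps the class's median, added to the barrier at B3LYP-D3(BJ)/def2-SVP, gave the barrier at ωB97M-V/def2-TZVP to within 1.5 kcal/mol: on a next step of the class computed alike allow for that much. On this step itself 48.3 kcal/mol with the median added gives 46.8 kcal/mol, 1.5 kcal/mol from the 48.3 kcal/mol at ωB97M-V/def2-TZVP: within that allowance; with nothing added the two barriers lie 0.0 kcal/mol apart; this step is itself among the 138 steps counted.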